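The question is what barrier each of the two paths from `C=CCCC(=C)c1ncco1`, boat and chair, comes to, and how their transition states differ.

Both paths start from the same structure and carry out the same bond changes, `c1coc([C:3]([CH2:8][CH2:9][CH:6]=[CH2:7])=[CH2:1])n1>>c1coc([C:3](=[CH2:8])[CH2:1][CH2:7][CH:6]=[CH2:9])n1`. In the reactant, C3 bears the oxazole ring and is joined to the terminal methylene carbon C1 by a double bond. A chain of two methylene carbons, C8 and C9, runs from C3 to C6, and C6 is joined to the terminal methylene carbon C7 by a double bond. The two terminal carbons, C1 and C7, are bonded to each other in the product. Thus C7-C1 forms and C9-C8 breaks. In the same step, C8-C3 rises to a double bond and C6-C9 rises to a double bond, while C3-C1 drops to a single bond and C7-C6 drops to a single bond. The oxazole ring stays on C3 throughout. The product, `C=CCCC(=C)c1ncco1`, has the very structure of the reactant as drawn: C8 is now the terminal methylene carbon on C3, C9 is the terminal carbon of the other double bond, and the labels alone tell the two sides apart.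

On either path, C1, C3, C8, C9, C6 and C7 make up the ring of six atoms at the transition state. What separates the paths is the shape of that ring: a boat on one, a chair on the other. How far have the forming and the breaking bond come at each transition state? What barrier does each path have? And what goes with the gap between the barriers?

For the progress of the bonds, note that bond orders are Wiberg bond orders in the IAO basis and charges are IAO charges, at B3LYP-D3(BJ)/def2-SVP. Take the boat path: C7-C1 has made 45% of its change in bond order at the boat transition state, and C9-C8 has made 54% of its change in bond order. On the chair path, C7-C1 has made 68% of its change in bond order at the chair transition state, and C9-C8 has made 30% of its change in bond order.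

Now the energies. Barriers are counted from the reactant at its lowest located minimum; unless something else is named they are given in electronic energy, in the gas phase, at ωB97M-V/def2-TZVP//B3LYP-D3(BJ)/def2-SVP. The two sides of the reaction share one drawn structure, and in the calculation the reaction energy in electronic energy between the separate, relaxed molecules of the two sides at ωB97M-V/def2-TZVP//B3LYP-D3(BJ)/def2-SVP in the gas phase on the boat path, 0.0 kcal/mol, and that on the chair path, 0.0 kcal/mol, are about the same. For the barriers themselves, from the boat path to the chair path the barrier in electronic energy above the reactant at its lowest located minimum at ωB97M-V/def2-TZVP//B3LYP-D3(BJ)/def2-SVP in the gas phase goes down by 10.3 kcal/mol, from 44.6 kcal/mol to 34.3 kcal/mol. The chair path is favoured over the boat path, of the paths computed. Beside these stand the barriers at the level of the geometries: the barrier in electronic energy above the reactant at its lowest located minimum at B3LYP-D3(BJ)/def2-SVP in the gas phase on the boat path, 38.7 kcal/mol, is higher than that on the chair path, 28.3 kcal/mol.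

With the barriers in place, the two transition states can be set side by side. Where along the path do they stand? The transition state is central in both paths. And what of the charges on the reacting carbons? Turning to these, the charge on C7 at the boat transition state, -0.26 e, and that at the chair transition state, -0.24 e, are about the same, and the charge on C9 at the boat transition state, -0.27 e, is more negative than that at the chair transition state, -0.24 e. How do the two bonds compare within the chair structure? At the chair transition state, C9-C8 is less advanced than C7-C1.

Does the progress of C7-C1 go along with the barrier in this pair?

In this pair the lower barrier in electronic energy above the reactant at its lowest located minimum at ωB97M-V/def2-TZVP//B3LYP-D3(BJ)/def2-SVP in the gas phase goes with the larger share of its change in bond order that C7-C1 has made at the transition state.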